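Here is one pair of molecules, `[CH2:5]=[S+:6][O-:3]` and `C/[CH:9]=[CH:7]\CO`, and four paths leading away from it. What differs between the paths? Two things: which end of the dipole goes to which alkene carbon, and whether the transition state is endo or exo.

Take one way of joining the ends, `[CH2:5]=[S+:6][O-:3].C/[CH:9]=[CH:7]\CO>>C[C@H:9]1[CH2:5][S:6][O:3][C@H:7]1CO`. You see C5 bonding to C9, the carbon with the methyl group, and O3 bonding to C7, the carbon with the hydroxymethyl group. The product ring is `C[C@H]1CSO[C@H]1CO`, with the methyl-bearing carbon attached to the methylene carbon. The other way is `[CH2:5]=[S+:6][O-:3].C/[CH:9]=[CH:7]\CO>>C[C@@H:9]1[O:3][S:6][CH2:5][C@@H:7]1CO`. Now C5 bonds to C7 and O3 bonds to C9, and the product ring is `C[C@@H:9]1[O:3][S:6][CH2:5][C@@H:7]1CO`, with the methyl-bearing carbon attached to oxygen. Each way of joining comes as an endo and an exo path, and that gives you four names: endo methyl-bearing carbon at carbon, endo methyl-bearing carbon at oxygen, exo methyl-bearing carbon at oxygen, and exo methyl-bearing carbon at carbon. On every path the reacting atoms form a ring of five atoms at the transition state. C5-S6 drops to a single bond, and C9-C7 drops to a single bond.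

That leaves three questions. How far has each new bond come at the transition state? How high is each barrier? And does the reaction energy of a path go with its barrier?

To follow the new bonds, you need one term settled: by bond order is meant the Wiberg bond order in the IAO basis, by charge the IAO charge, at B3LYP-D3(BJ)/def2-SVP. Start with the path drawn above: C5-C9 has made 43% of its change in bond order at the transition state of the endo methyl-bearing carbon at carbon path, and O3-C7 has made 24% of its change in bond order. Now swap the ends: C5-C7 has made 39% of its change in bond order at the transition state of the endo methyl-bearing carbon at oxygen path, and O3-C9 has made 27% of its change in bond order. Then take the exo form of that swapped joining: C5-C7 has made 39% of its change in bond order at the transition state of the exo methyl-bearing carbon at oxygen path, and O3-C9 has made 28% of its change in bond order. Return to the joining drawn at the start, in its exo form: C5-C9 has made 42% of its change in bond order at the transition state of the exo methyl-bearing carbon at carbon path, and O3-C7 has made 27% of its change in bond order.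

Now you need energies. Unless something else is named, an energy here is an electronic energy at ωB97M-V/def2-TZVP on geometries from B3LYP-D3(BJ)/def2-SVP in the gas phase and a barrier is counted from the separated molecules. How high are the four barriers? In rising order of the barrier in electronic energy above the separated molecules at ωB97M-V/def2-TZVP//B3LYP-D3(BJ)/def2-SVP in the gas phase: the endo methyl-bearing carbon at carbon path, 13.4 kcal/mol; the exo methyl-bearing carbon at carbon path, 15.2 kcal/mol; the endo methyl-bearing carbon at oxygen path, 16.8 kcal/mol; the exo methyl-bearing carbon at oxygen path, 18.1 kcal/mol. Put the endo and exo forms of one joining side by side: the barrier in electronic energy above the separated molecules at ωB97M-V/def2-TZVP//B3LYP-D3(BJ)/def2-SVP in the gas phase of the endo methyl-bearing carbon at carbon path lies 1.8 kcal/mol below that of the exo methyl-bearing carbon at carbon path. The endo methyl-bearing carbon at carbon path is favoured over the exo methyl-bearing carbon at carbon path, of the paths computed. Now compare the two ways of joining on the endo side: the barrier in electronic energy above the separated molecules at ωB97M-V/def2-TZVP//B3LYP-D3(BJ)/def2-SVP in the gas phase of the endo methyl-bearing carbon at carbon path lies 3.4 kcal/mol below that of the endo methyl-bearing carbon at oxygen path. Across the whole series you have a range of 4.7 kcal/mol between the lowest and the highest value of the barrier in electronic energy above the separated molecules at ωB97M-V/def2-TZVP//B3LYP-D3(BJ)/def2-SVP in the gas phase in the series.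

What can you say about the transition states themselves? Where do they stand on the path? The transition state is early in all four paths. Which of the two new bonds has come further on the endo path with C5 joining C9? At the transition state of the endo methyl-bearing carbon at carbon path, C5-C9 is further along than O3-C7. And what charge does O3 carry on the two endo paths? The calculation has O3 with a charge of -0.76 e at the transition state of the endo methyl-bearing carbon at carbon path, alongside O3 with a charge of -0.74 e at the transition state of the endo methyl-bearing carbon at oxygen path. The exo pair shows O3 with a charge of -0.75 e at the transition state of the exo methyl-bearing carbon at carbon path, alongside O3 with a charge of -0.73 e at the transition state of the exo methyl-bearing carbon at oxygen path.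

Now look at the far side of each path, the products. In rising order of the reaction energy in electronic energy between the separate, relaxed molecules of the two sides at ωB97M-V/def2-TZVP//B3LYP-D3(BJ)/def2-SVP in the gas phase: the endo methyl-bearing carbon at carbon path, -41.1 kcal/mol, and the exo methyl-bearing carbon at carbon path, -41.1 kcal/mol, about the same; the endo methyl-bearing carbon at oxygen path, -39.5 kcal/mol, and the exo methyl-bearing carbon at oxygen path, -39.5 kcal/mol, about the same. Does the reaction energy go along with the barrier here?

Among the four paths, in every pair that differs in both, the lower barrier in electronic energy above the separated molecules at ωB97M-V/def2-TZVP//B3LYP-D3(BJ)/def2-SVP in the gas phase goes with the lower reaction energy between the separate, relaxed molecules of the two sides; in two further pairs the barrier differs though the reaction energy does not.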